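Bonds to make and break, read off `COc1cccc(C[CH2:8][C:4](=O)[CH:7]=[N+:1]=[N-:5])c1>>COc1cccc(C[CH2:8][CH:7]=[C:4]=O)c1.[N:1]#[N:5]`: C8-C7 forms, C8-C4 breaks, C7-N1 breaks. As drawn, from left to right, this step is a Wolff rearrangement.

Notes on the reactant, working along it from the aromatic end. It has a benzene ring with a methoxy group, and meta to that group stands a chain: a benzylic methylene, then the methylene C8, then the carbonyl carbon C4, then C7, then the diazo nitrogens N1 and N5. So this is an alpha-diazo ketone with a two-carbon link between the ring and the carbonyl carbon.

What sits at the reacting atoms as drawn: C8 bears two hydrogens and is bonded to the benzylic methylene and to C4. C4 bears the carbonyl oxygen and has C8 and C7 as its other two neighbours. C7 bears one hydrogen and is double-bonded to N1. N1 carries the formal positive charge, and N5, at the end of the chain, carries the formal negative charge. The ring, the methoxy group and the benzylic methylene have no bond on the list of changes.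

C8 keeps its two hydrogens and its benzylic neighbour and swaps its partner from C4 to C7. C4-C7 rises to a double bond, and N1-N5 rises to a triple bond. New in the ketene `COc1cccc(C[CH2:8][CH:7]=[C:4]=O)c1`: C7 bears C8 and one hydrogen, and C4 bears just its two double bonds, one to C7 and one to oxygen. The nitrogens depart as neutral dinitrogen, `N#N`.

Counted from the reactant at its lowest located minimum: electronic energies, gas phase, geometries from B3LYP-D3(BJ)/def2-SVP throughout. 43.2 kcal/mol at B3LYP-D3(BJ)/def2-SVP, 32.7 kcal/mol at ωB97M-V/def2-TZVP: this step's barrier moves by -10.5 kcal/mol between the two. Over 101 steps of the class, computed alike, that change has a median of -10.2 kcal/mol; its middle eight tenths run from -11.1 kcal/mol to -8.2 kcal/mol: this step lies inside that span. What to allow for on a next step of this class computed alike: 2.0 kcal/mol around the barrier at B3LYP-D3(BJ)/def2-SVP with the class's median added, as in eight of ten or more of these steps. For this step too the sum came within the allowance: 33.0 kcal/mol, 0.3 kcal/mol from its barrier at ωB97M-V/def2-TZVP; with nothing added the two barriers lie 10.5 kcal/mol apart; this step is itself among the 101 steps counted.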